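`COc1ccccc1[C@@:3]1(C)[CH2:1][C:2](=O)[N:4]1C`

Two bonds have to break here, C1-C2 and C3-N4, and no bond forms between atoms that stood apart: `COc1ccccc1[C@@:3]1(C)[CH2:1][C:2](=O)[N:4]1C>>COc1ccccc1[C:3](C)=[CH2:1].C[N:4]=[C:2]=O`.

As drawn, from left to right, this step is a [2+2] cycloreversion of a beta-lactam to an alkene and an isocyanate.

Take nothing on trust, and read the drawing atom by atom. The reactant `COc1ccccc1[C@@:3]1(C)[CH2:1][C:2](=O)[N:4]1C` holds a ring of four atoms. C1 is a methylene carbon, bonded to C2 and C3. C2 carries the carbonyl oxygen and is bonded to N4. N4 carries a methyl group and is bonded to C3. C3 carries a second methyl group and a benzene ring with a methoxy group beside the point of attachment. Cutting C1-C2 and C3-N4 leaves two molecules, `[CH2:1]=[C:3](C)c1ccccc1OC` and `C[N:4]=[C:2]=O`. C1-C3 rises to a double bond in the alkene, and N4-C2 rises to a double bond in the isocyanate.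

The drawing says what breaks. It says nothing on when, or at what cost in energy, and those matters belong to the calculation. For the energies, unless something else is named, an energy here is an electronic energy at B3LYP-D3(BJ)/def2-SVP in the gas phase and a barrier is counted from the minimum at the reactant end of the path. For the bonds, charges are IAO charges and bond orders are Wiberg bond orders in the IAO basis.

Start with C3-N4 and C1-C2: how long is each one on the climb, and what bond order does it hold? 25% of the way along the stretch of the path in which the bonds change, the electronic energy at B3LYP-D3(BJ)/def2-SVP in the gas phase lies 35.0 kcal/mol above the minimum at the reactant end of the path; C1-C2 measures 1.54 Å (bond order 0.90), C3-N4 measures 2.04 Å (0.57).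

Do the two bonds change together or one after the other? Along the path C3-N4 changes before C1-C2.

At what mark does C3-N4 reach the midpoint of its change? C3-N4 has made half of its change by 34% of the stretch of the path in which the bonds change. And C1-C2? C1-C2 has made half of its change by 75% of that stretch.

The path has a single stage.

Where does the transition state lie? 70% of the stretch of the path in which the bonds change lies before the transition state.

How high does it stand? The calculation gives a 45.7 kcal/mol barrier in electronic energy above the minimum at the reactant end of the path at B3LYP-D3(BJ)/def2-SVP in the gas phase. Beside it stands a 51.0 kcal/mol barrier in electronic energy above the minimum at the reactant end of the path at ωB97M-V/def2-TZVP//B3LYP-D3(BJ)/def2-SVP in the gas phase.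

Which of the two bonds has gone further at that transition state? At the transition state, C1-C2 is less advanced than C3-N4.

And how much of the change in bond order has the pair made by then? The two breaking bonds have made 66% of their change in bond order at the transition state, on average: by that measure (under 40% early, over 60% late) it is late; where it lies on the way, in per cent of the stretch, is another measure.

Past that transition state, what is left of C1-C2 and C3-N4? 75% of the way along the stretch of the path in which the bonds change, the electronic energy at B3LYP-D3(BJ)/def2-SVP in the gas phase lies 45.2 kcal/mol above the minimum at the reactant end of the path; C1-C2 measures 1.87 Å (bond order 0.46), C3-N4 measures 2.61 Å (0.04).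

The path goes on beyond the point at 75% of that stretch: the energy there is still 33.9 kcal/mol above the minimum at the product end of the path.

Next comes a reaction energy that comes to 11.3 kcal/mol in electronic energy between the minima at the two ends of the path at B3LYP-D3(BJ)/def2-SVP in the gas phase.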